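The step `[CH2:1]=[N+:7]=[N-:6].CCN=[C:8]=[S:9]>>CC/N=[C:8]1\[CH2:1][N:7]=[N:6][S:9]1` has to make two new bonds, C1-C8 and N6-S9. As drawn, from left to right, this step is a 1,3-dipolar cycloaddition of a diazo compound to an isothiocyanate. In `[CH2:1]=[N+:7]=[N-:6]` the carbon C1 carries two hydrogens and is doubly bonded to N7, and N7 is doubly bonded to the terminal N6; N7 bears the formal positive charge and N6 the formal negative charge. In `CCN=[C:8]=[S:9]` the central carbon C8 stands between the nitrogen with the ethyl group and the sulfur S9, with a double bond to each. C1-N7 drops to a single bond, and C8-S9 drops to a single bond. N7-N6 is drawn double on both sides of the equation. Every atom of both partners reappears in `CC/N=[C:8]1\[CH2:1][N:7]=[N:6][S:9]1`. In that molecule C1 is joined to C8 and to N7, N7 to N6, N6 to S9 and S9 to C8, so a five-membered ring closes. The nitrogen with the ethyl group stays outside the ring, on C8. Open are the height of the barrier, the place of the transition state on the path and the sequence of the changes at C1-C8 and N6-S9.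

To follow the path, two conventions are needed. Barriers are counted from the complex of the two partners; unless something else is named they are given in electronic energy, in the gas phase, at B3LYP-D3(BJ)/def2-SVP. The charges are IAO charges and the bond orders are of Wiberg's kind, in the IAO basis.

The atoms to watch are C1 and C8 in one pair, N6 and S9 in the other. 2% into the stretch of the path in which the bonds change, the electronic energy at B3LYP-D3(BJ)/def2-SVP in the gas phase stands at 12.7 kcal/mol above the complex of the two partners; C1-C8 is 2.56 Å long (bond order 0.08), N6-S9 is 2.86 Å long (0.03). Where on the path does the transition state lie? The transition state lies at 35% of the stretch of the path in which the bonds change. How far have the bond changes come there? Judged by how far the bond changes have come at the transition state, 37% on average (under 40% early, over 60% late), the transition state is early; the per cent of the stretch says where it lies on the way, which is another measure. How high is the barrier at that point? The calculation gives a 23.5 kcal/mol barrier in electronic energy above the complex of the two partners at B3LYP-D3(BJ)/def2-SVP in the gas phase. Beside it stands a 24.2 kcal/mol barrier in electronic energy above the complex of the two partners at ωB97M-V/def2-TZVP//B3LYP-D3(BJ)/def2-SVP in the gas phase. Which of C1-C8 and N6-S9 has come further at the transition state? At the transition state, C1-C8 is further along than N6-S9. And how long are the two bonds there? 35% into the stretch of the path in which the bonds change, the electronic energy at B3LYP-D3(BJ)/def2-SVP in the gas phase stands at 23.5 kcal/mol above the complex of the two partners; C1-C8 is 2.03 Å long (bond order 0.47), N6-S9 is 2.64 Å long (0.25).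

Do C1-C8 and N6-S9 change together or one after the other? Along the path N6-S9 lags behind C1-C8. Where does each new bond reach half of its change? C1-C8 reaches half of its change at 36% of the stretch of the path in which the bonds change, and N6-S9 reaches half of its change at 53% of that stretch. The path has a single stage.

Attention returns to the pairs C1 and C8, N6 and S9. 97% into the stretch of the path in which the bonds change, the electronic energy at B3LYP-D3(BJ)/def2-SVP in the gas phase stands at 0.5 kcal/mol above the complex of the two partners; C1-C8 is 1.54 Å long (bond order 0.95), N6-S9 is 1.98 Å long (0.85). The point at 97% of that stretch is not the path's end: its energy stands 2.1 kcal/mol above the minimum at the product end of the path. The step carries a reaction energy of -1.6 kcal/mol in electronic energy between the minima at the two ends of the path at B3LYP-D3(BJ)/def2-SVP in the gas phase. B3LYP-D3(BJ)/def2-SVP puts this step's reaction energy too high: on the same geometries ωB97M-V/def2-TZVP gives -10.4 kcal/mol.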